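In `C[CH:1]=[C:3]=O` the end carbon C1 carries a methyl group and a hydrogen and is doubly bonded to C3, and C3 is doubly bonded to an oxygen atom. In `O=[C:5]=[CH:2]Cl` the same chain of carbon, carbon and oxygen bears a different group: C2 carries a chlorine atom and a hydrogen and is doubly bonded to C5, and C5 is doubly bonded to its oxygen atom. C3 and C5 carry nothing beyond these two double bonds each. The reaction as drawn is `C[CH:1]=[C:3]=O.O=[C:5]=[CH:2]Cl>>C[C@H:1]1[C:3](=O)[C@H:2](Cl)[C:5]1=O`. As drawn, from left to right, this step is a [2+2] cycloaddition of two ketenes to a cyclobutane-1,3-dione.

Two bonds form, and each of them joins one molecule to the other. C1-C5 forms between the methyl-bearing carbon of the methyl ketene and the carbonyl carbon of the chloro ketene. C3-C2 forms between the carbonyl carbon of the methyl ketene and the chlorine-bearing carbon of the chloro ketene. The pairing as drawn is therefore crosswise: the two carbonyl carbons C3 and C5 stay unbonded to each other, and so do C1 and C2. C1-C3 drops to a single bond, and C2-C5 drops to a single bond. The carbon-oxygen double bonds at C3 and C5 remain as drawn, and the methyl group and the chlorine atom stay on the carbons that carried them. What is new in the product is a four-membered carbon ring, with the ketone carbons C3 and C5 across the ring from each other and C1 and C2 across the ring from each other. C1 now bears the methyl group and a hydrogen, C2 bears the chlorine atom and a hydrogen, and both are stereocentres as drawn.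

Both barriers count from the separated molecules, at B3LYP-D3(BJ)/def2-SVP in the gas phase, with geometries and harmonic frequencies of that level; in this class two molecules meet at the saddle point. The energy that vibrations keep at absolute zero, the zero-point energy, differs between starting point and saddle point: that difference is added. The barrier goes from 7.8 kcal/mol in electronic energy to 9.5 kcal/mol with zero-point energy: by +1.7 kcal/mol. 99 reactions of the class are counted: their median correction is +1.2 kcal/mol, and four of five run from +0.7 kcal/mol to +1.7 kcal/mol. What to try on a further reaction of the class: add 1.2 kcal/mol, allow a margin of 0.5 kcal/mol; at least four cases in five stayed inside that. Here: 9.0 kcal/mol by the sum, 9.5 kcal/mol by the calculation: 0.5 kcal/mol apart, inside the margin.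

How often such an estimate holds was counted on some computed cases of the class; for further cases it may hold less often.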